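In `C/[C:7](=[N:8]/[C:2](O)=[CH2:9])[CH2:5]C>>C[C-:7]=[N+:8]=[C:2](O)[CH2:9][CH2:5]C`, C5-C9 has to be made and C5-C7 has to be broken. The steps classed with this one are steps that start from one molecule, taken from a public data set and computed anew; they share one pattern of bonds with it: a carbon-carbon bond forms, a carbon-carbon bond breaks, a carbon-nitrogen single bond becomes a double bond and a carbon-carbon double bond becomes a single bond. Membership goes by the changing bonds and by which of them share an atom, not by what else the molecule bears; the largest member has 9 non-hydrogen atoms.

The reactant `[CH2:9]=[C:2](O)/[N:8]=[C:7](/C)[CH2:5]C` is an open chain of carbon atoms with one nitrogen, N8, in it. At one end stands C9, a methylene carbon with two hydrogens, double-bonded to C2. C2 carries a hydroxyl group and a single bond to N8. N8 is double-bonded to C7, and C7 carries a methyl group and an ethyl group. The ethyl group is attached through C5, which bears two hydrogens and a terminal methyl group. C5 is the atom that changes partner: it parts from C7 and joins C9, bringing its two hydrogens and its methyl group along, and the chain of C7, N8, C2 and C9 lies between its old and new positions. C2-C9 drops to a single bond and C2-N8 rises to a double bond. In the product `C[C-:7]=[N+:8]=[C:2](O)[CH2:9][CH2:5]C`, C2 bears a propyl chain running through C9 and C5 beside its hydroxyl group, N8 carries a formal positive charge between two double bonds, and C7, with its methyl group as its one remaining carbon substituent, carries a formal negative charge.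

Electronic energies in the gas phase, barriers from the minimum at the reactant end of the path; both levels on geometries from B3LYP-D3(BJ)/def2-SVP. This step's barrier is 92.0 kcal/mol at M06-2X/def2-TZVP and 91.7 kcal/mol at ωB97M-V/def2-TZVP: it moves by -0.3 kcal/mol. Of its class 38 steps are computed alike: for them that move has a median of +0.4 kcal/mol, and eight of ten lie between -1.2 kcal/mol and +1.5 kcal/mol: this step lies inside that span. A small median move, +0.4 kcal/mol: the allowance is what to mind; the barrier at ωB97M-V/def2-TZVP of a next step computed alike is estimated by its barrier at M06-2X/def2-TZVP with the class's median added, give or take 1.6 kcal/mol: the sum lay that near in eight of ten or more of the steps counted. With nothing added this step's barrier at M06-2X/def2-TZVP lies 0.3 kcal/mol from the one at ωB97M-V/def2-TZVP; the class's median brings it to 92.4 kcal/mol, which is 0.7 kcal/mol off: within the allowance; for this one step adding the median widens the miss. The 38 steps counted include this step.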